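`CC(=O)[N-:3]/[N+:4](C)=[N:5]/C.c1coc([C:2]#[CH:6])c1`

Student: What happens to this cycloaddition when the acetyl group on N3 is replaced by a trifluoroacetyl group?

Tutor: Let us begin with everything the two reactions share. The alkyne is the same in both, `[CH:6]#[C:2]c1ccco1`, with the furan ring on C2 and a hydrogen on C6. The chain of three nitrogens is the same as well: N3 bears the group we vary and a formal negative charge, N4 bears a methyl group and a formal positive charge, and N5 bears another methyl group. Here is the acetyl reaction as drawn, with its reacting atoms labelled: `CC(=O)[N-:3]/[N+:4](C)=[N:5]/C.c1coc([C:2]#[CH:6])c1>>CC(=O)[N:3]1[N:4](C)[N:5](C)[CH:6]=[C:2]1c1ccco1`. Read across it and you find two new bonds, N5-C6 and N3-C2, and a ring of five atoms closing. In the same step N5-N4, drawn double in the reactant, drops to a single bond, and the triple bond C6-C2 becomes the double bond of the ring.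

Now the change. The trifluoroacetyl reactant is `C/[N:5]=[N+:4](\C)[N-:3]C(=O)C(F)(F)F`. Its three fluorines replace the three hydrogens of the acetyl methyl group. The group stands on N3, an atom that gains a bond in this step, and the fluorines themselves sit on a carbon two bonds away from N3. That leaves four questions. What does the swap do to the barrier? Does it alter N3-C2, the new bond at the atom carrying the group? Does N5-C6, at the other end of the chain, change with it? And where does the step end?

Take the barrier. Unless the sentence names something else, read every energy as electronic energy at ωB97M-V/def2-TZVP on geometries from B3LYP-D3(BJ)/def2-SVP in the gas phase and every barrier as measured from the separated molecules. In the calculation, going from the trifluoroacetyl member to the acetyl member lowers the barrier in electronic energy above the separated molecules at ωB97M-V/def2-TZVP//B3LYP-D3(BJ)/def2-SVP in the gas phase by 1.5 kcal/mol, from 12.4 kcal/mol to 10.9 kcal/mol.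

Now look at each member's transition state. Begin with N3-C2, then go to N5-C6, and ask how far each has come and how evenly the two move. For that we need a scale: bond orders are Wiberg bond orders in the IAO basis, at B3LYP-D3(BJ)/def2-SVP. Setting the members side by side, the two members are about the same in the mean share of their change in bond order that the two forming bonds have made, the share of its change in bond order that N5-C6 has made, the share of its change in bond order that N3-C2 has made and the synchronicity, all at the transition state. As for the place of this point on the path, the transition state is early in both members.

The step ends in a five-membered ring, `CC(=O)N1C(c2ccco2)=CN(C)N1C` for the acetyl member and `CN1C=C(c2ccco2)N(C(=O)C(F)(F)F)N1C` for the trifluoroacetyl member. Comparing the two ends of each reaction, the reaction energy in electronic energy between the separate, relaxed molecules of the two sides at ωB97M-V/def2-TZVP//B3LYP-D3(BJ)/def2-SVP in the gas phase for the acetyl member, -65.0 kcal/mol, is lower than that for the trifluoroacetyl member, -62.1 kcal/mol.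

For a second view of the two barriers, the barrier in electronic energy above the separated molecules at B3LYP-D3(BJ)/def2-SVP in the gas phase for the trifluoroacetyl member, 5.0 kcal/mol, and that for the acetyl member, 4.9 kcal/mol, are about the same.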